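`C[Si](C)(C)C[C:1]1=[CH:4][CH2:7][S:6][CH:9]=[CH:5]1>>C[Si](C)(C)C/[C:1]([CH:4]=[CH2:7])=[CH:5]/[CH:9]=[S:6]`

`[CH:1]1=[CH:4][CH2:7][S:6][CH:9]=[CH:5]1>>[CH:1](/[CH:4]=[CH2:7])=[CH:5]/[CH:9]=[S:6]`

The pair shown is made of two reactions of a single class: from left to right as drawn, a six-electron ring opening of a 2H-thiopyran, in which the bond from sulfur to the saturated ring carbon breaks, to an open-chain thiocarbonyl compound with a cis middle double bond each time.

Single change between the two structures: the (trimethylsilyl)methyl member has a (trimethylsilyl)methyl group on C1, and the hydrogen member has a hydrogen atom there. Left-hand side of each reaction: a six-membered ring holding one sulfur atom and one saturated carbon. Right-hand side of each: an open chain with C7 at one end and S6 at the other. The bond changes read the same for both members. S6-C7 breaks, and that is what opens the ring. C7-C4, S6-C9 and C1-C5 each rise to a double bond. C4-C1 and C5-C9 each drop to a single bond. Now the group. In the (trimethylsilyl)methyl member it sits on C1 on both sides, so it stands directly on an atom whose bonds change: C1 has its double bond to C4 on the left-hand side and to C5 on the right-hand side. Its link to C1 runs through a methylene carbon to a silicon atom with three methyl groups. C1 is on neither end of the broken bond; C4 stands between C1 and C7. The hydrogen member has its hydrogen atom on that same C1.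

Either member's reaction energy is a difference between the reactant and the product, each at its lowest located minimum: right-hand side less left-hand side; in the solvent model no structure is relaxed again: reactants and products stand as optimised in the gas phase; only the medium changes; the reaction energies stay electronic and at B3LYP-D3(BJ)/def2-SVP; two reaction energies within 1.0 kcal/mol of each other are too close to call; otherwise the more negative one is named as the lower.

In the gas phase the (trimethylsilyl)methyl member shows a reaction energy of 12.5 kcal/mol, the hydrogen member one of 12.9 kcal/mol: a difference of 0.4 kcal/mol, too close to call.

The reaction energies in a conductor-like polarizable continuum model of acetonitrile are 9.7 kcal/mol (the (trimethylsilyl)methyl member) and 11.4 kcal/mol (the hydrogen member); the (trimethylsilyl)methyl member's reaction energy is the lower of the two, by 1.7 kcal/mol.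

Run the hydrogen member's reaction forwards and the (trimethylsilyl)methyl member's backwards, on paper: the energy of that exchange is the hydrogen member's reaction energy less the (trimethylsilyl)methyl member's.

The (trimethylsilyl)methyl member's reaction energy shifts by -2.8 kcal/mol between the gas phase and the conductor-like model of acetonitrile; the hydrogen member's shifts by -1.5 kcal/mol; that takes the difference from +0.4 kcal/mol to +1.7 kcal/mol: a change of 1.3 kcal/mol.

For 222 pairs from 205 reactions of the class, the median shift of a reaction energy is 1.5 kcal/mol in size, the median change of a difference 0.6 kcal/mol; eight in ten differences change by 1.3 kcal/mol or less; 181 pairs can be ranked in the gas phase, and in the conductor-like model of acetonitrile the ranking is unchanged in 173, reversed in none and lost, as too close, in 8; this pair was itself counted.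

In the case of one more pair from this class, carry the difference in the gas phase over unchanged; eight times out of ten the difference in the conductor-like model of acetonitrile lies within 1.3 kcal/mol of that; of the 181 ranked pairs the ranking survives in 173; the 0.6 kcal/mol of a difference compares with 1.5 kcal/mol for a reaction energy on its own: at least double; the accuracy of the continuum model is not what these counts test.

Held against that rule, this pair's difference changes by 1.3 kcal/mol, within the rule's 1.3 kcal/mol; in the gas phase no lower member can be named, while in the conductor-like model of acetonitrile the (trimethylsilyl)methyl member lies lower.

How often such an estimate holds was counted on some computed cases of the class; for further cases it may hold less often.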